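The bonds to be made and broken are labelled in `C/[C:8](=[N:4]\c1ccccc1F)[O:9][c:3]1ccccc1>>C[C:8]([N:4](c1ccccc1F)[c:3]1ccccc1)=[O:9]`: C3-N4 has to be made and C3-O9 has to be broken. The step drawn here, read from left to right, is a Chapman rearrangement. The reactant is a neutral imidate built around C8. That carbon bears a methyl group, a double bond to N4 and a single bond to O9. N4 has two bonding partners, C8 and a fluorophenyl ring, whose fluorine stands on the ring carbon next to the carbon bonded to N4. O9 links C8 to C3. C3 is a ring carbon of an unsubstituted phenyl ring; it bears no hydrogen, and its two other bonds run to the neighbouring carbons of that ring. The labelled atoms thus form the chain C3, O9, C8, N4, with the phenyl group at one end and the nitrogen at the other. One molecule gives one molecule, and no atom enters or leaves. The phenyl group changes its point of attachment from O9 to N4. In the same step O9-C8 rises to a double bond and C8-N4 drops to a single bond. The methyl group stays on C8 and the fluorophenyl ring stays on N4. The step neither opens nor closes a ring, and neither side carries a formal charge. The product is a neutral amide: new in it are the C3-N4 bond and the carbonyl group at C8, so that N4 now bears three carbons through single bonds and O9 is bonded to C8 alone. On geometries from B3LYP-D3(BJ)/def2-SVP throughout: electronic energies in the gas phase, with barriers from the reactant at its lowest located minimum. This step's barrier is 42.1 kcal/mol at B3LYP-D3(BJ)/def2-SVP and 43.5 kcal/mol at ωB97M-V/def2-TZVP: it moves by +1.4 kcal/mol. That move has a median of +0.3 kcal/mol in its class (117 steps computed alike) and runs from -0.8 kcal/mol to +1.3 kcal/mol in eight of ten: this step lies over the upper end of that span. A small median move, +0.3 kcal/mol: what counts on a next step of this class computed alike is the allowance, 1.1 kcal/mol around the barrier at B3LYP-D3(BJ)/def2-SVP with the median added: it held in eight of ten or more of these steps. On this step itself 42.1 kcal/mol with the median added gives 42.4 kcal/mol, 1.1 kcal/mol from the 43.5 kcal/mol at ωB97M-V/def2-TZVP: within that allowance; the allowance is the longer of the span's two sides, so a step beyond the span's nearer end can still lie within the allowance; with nothing added the two barriers lie 1.4 kcal/mol apart; this step is one of the 117 steps counted.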